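A pyridine ring, fused along one edge to a lactam ring that also holds an ether oxygen, is joined by a single bond to a methylbenzene ring in compound P, `C(F)(F)(c1cc(cc(c1)C(F)(F)F)CN1CCCOc2cc([n:7][c:1]([c:8]2[C:9]1=O)-[c:3]1[c:5]([CH3:4])ccc[cH:2]1)N1CCC(N2CCCC2)CC1)F`. The pyridine further carries a piperidine with a pyrrolidine on it, and the lactam nitrogen carries a benzyl group with two trifluoromethyl groups. In compound Q, `c1cc(OCC(=O)O)c(c2o[n:12][c:16](-[c:15]3[cH:11]ccc[c:10]3[CH3:14])[c:13]21)Cl`, a methylbenzene ring is likewise joined by a single bond, here to the isoxazole half of a benzisoxazole whose benzene ring holds a chlorine and an oxyacetic acid chain. Behind both geometries and energies stands OrbMol v2, a neural network potential. The drawings share the methylbenzene partner at each axis, and each receiving ring offers a nitrogen on one flank and a ring-fusion carbon on the other. They part in that receiving ring, a pyridine in compound P and an isoxazole in compound Q, and in the fusion flank, where carbonyl carbon C9 is bonded to C8 in compound P while C13 of compound Q carries aromatic ring bonds alone. The step, each time, is the passage of two linked aromatic rings through a common plane.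

Around C3-C1 of compound P, C2 bears a hydrogen, C5 bears a methyl group, N7 is bare and C8 belongs to a fused ring. In the flat form of compound P C5 lines up with N7, and C2 with C8. In the starting form the twist of one ring against the other of compound P is about 45°, at the top of the barrier 6°, in the final form about 65°. On the edge where C5 of compound P faces N7, the closest contact at the top of the barrier is H4···N7 at 2.42 Å. Where C2 of compound P passes C8, H2···C9 closes to 2.12 Å at the top of the barrier. The angle C3-C1-C8 of compound P goes from 120° in the starting form to 124° at the top of the barrier and to 122° in the final form. Numbers mean gas-phase electronic energy, measured from the first minimum. The passage costs a barrier of 8.2 kcal/mol for compound P. One starting conformer of each molecule was followed. End minus start of compound P is 0.5 kcal/mol, too little to call one the lower. The potential stands in for ωB97M-V with def2-TZVPD.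

Of the four atoms beside the axis of compound Q, C11 bears a hydrogen, C10 bears a methyl group, N12 is bare and C13 belongs to a fused ring. At the top of the barrier C10 of compound Q faces N12 and C11 faces C13. The angle between the two ring planes of compound Q moves from about 45° through 0° at the top of the barrier to about 45°. Where C10 of compound Q passes N12, H14···N12 closes to 2.51 Å at the top of the barrier. This second rotation takes a climb of 3.2 kcal/mol to the saddle point for compound Q. The end of compound Q lies at 0.0 kcal/mol against the start, which counts as level. A single saddle point was located in each molecule, and more may exist.

Set side by side, the two saddle points give one comparison. From compound Q to compound P the barrier goes up by 5.0 kcal/mol. The benzyl group and piperidine of compound P have their counterparts in the chlorine and the acid chain of compound Q. These molecules differ in more than the groups next to the axis.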